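Start with the groups around the reacting atoms in `C[Si](C)(C)/[CH:7]=[CH:1]/[CH2:6][B:8](C)C>>C[Si](C)(C)[C@H:7]([B:8](C)C)[CH:1]=[CH2:6]`. On the left, B8 carries two methyl groups and sits on the methylene carbon C6, while C7 carries the trimethylsilyl group and a double bond to C1. On the right, C7 bears both silicon and boron, and C1 and C6 make up a terminal alkene. What has to change? The B8-C7 bond forms and the B8-C6 bond breaks; C1-C7 drops to a single bond and C6-C1 rises to a double bond. The step drawn here, read from left to right, is a 1,3-borotropic shift of an allylboron compound.

How high should the climb be? The forecaster pictured B8 bridging C6 and C7 in a compact cyclic arrangement. It reasoned that the empty orbital on boron would interact strongly with the alkene, and that the barrier should stay below that of a typical sigmatropic shift of a carbon group. The forecaster expected the silyl group on C7 to hinder the forming B8-C7 bond and so to raise the barrier a little. And the overall energy? The forecaster argued that conjugation of the internal double bond with silicon would favour the reactant. It expected a partial offset in the product, with the carbon-silicon bond donating into the empty orbital on boron and the boron-bearing carbon being tertiary. It concluded that the loss of the internal alkene should dominate, leaving the step uphill.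

Now you need a convention: the level is ωB97M-V/def2-TZVP//B3LYP-D3(BJ)/def2-SVP in the gas phase and the energies are given in electronic energy, unless something else is named; a barrier is counted from the reactant at its lowest located minimum. The calculation arrives at a barrier in electronic energy above the reactant at its lowest located minimum at ωB97M-V/def2-TZVP//B3LYP-D3(BJ)/def2-SVP in the gas phase that comes to 10.8 kcal/mol. The blind forecast of 16.0 kcal/mol for the barrier in electronic energy above the reactant at its lowest located minimum at ωB97M-V/def2-TZVP//B3LYP-D3(BJ)/def2-SVP in the gas phase lies 5.2 kcal/mol over the calculated value.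

What do other levels give on the same geometries? The barrier in electronic energy above the reactant at its lowest located minimum in the gas phase, always with the saddle point and the minima on both sides as optimised at B3LYP-D3(BJ)/def2-SVP, comes to 13.3 kcal/mol at B3LYP-D3(BJ)/def2-SVP, 15.1 kcal/mol at B3LYP-D3(BJ)/def2-TZVP, 9.1 kcal/mol at PBE0-D3(BJ)/def2-TZVP, 10.3 kcal/mol at ωB97X-D/def2-SVP and 10.8 kcal/mol at ωB97M-V/def2-TZVP. Now set these against the level of the geometry itself. Going from B3LYP-D3(BJ)/def2-SVP to B3LYP-D3(BJ)/def2-TZVP//B3LYP-D3(BJ)/def2-SVP, in electronic energy in the gas phase, raises the barrier, counted from the reactant at its lowest located minimum, by 1.8 kcal/mol. And the other two levels? Going from B3LYP-D3(BJ)/def2-SVP to PBE0-D3(BJ)/def2-TZVP//B3LYP-D3(BJ)/def2-SVP, in electronic energy in the gas phase, lowers the barrier, counted from the reactant at its lowest located minimum, by 4.2 kcal/mol. Next, going from B3LYP-D3(BJ)/def2-SVP to ωB97X-D/def2-SVP//B3LYP-D3(BJ)/def2-SVP, in electronic energy in the gas phase, lowers the barrier, counted from the reactant at its lowest located minimum, by 3.0 kcal/mol.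

Where does the step lead? The path closes on a -3.9 kcal/mol reaction energy in electronic energy between the minima at the two ends of the path at ωB97M-V/def2-TZVP//B3LYP-D3(BJ)/def2-SVP in the gas phase. The geometry's own level has a -3.5 kcal/mol reaction energy in electronic energy between the minima at the two ends of the path at B3LYP-D3(BJ)/def2-SVP in the gas phase. The two sides also show a -3.9 kcal/mol reaction energy in electronic energy between the separate, relaxed molecules of the two sides at ωB97M-V/def2-TZVP//B3LYP-D3(BJ)/def2-SVP in the gas phase. The blind forecast of 2.0 kcal/mol for the reaction energy in electronic energy between the separate, relaxed molecules of the two sides at ωB97M-V/def2-TZVP//B3LYP-D3(BJ)/def2-SVP in the gas phase lies 5.9 kcal/mol over the calculated value.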